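Which bonds does this step form and change between its labelled atoms? The step, with its reacting atoms labelled, is `C/[N:5]=[CH:8]/[N-:1][N+:9]#[C:4]c1cc(F)cc(F)c1>>C[n:5]1[cH:8][n:1][n:9][c:4]1-c1cc(F)cc(F)c1`. The step drawn here, read from left to right, is a ring closure of an N-imidoyl nitrile imine to a 4H-1,2,4-triazole.

In the reactant, a methyl group sits on N5 and a hydrogen on C8, while C4 carries a phenyl ring with a fluorine at each of its two meta positions. The reactant is an open chain that runs from N5 through C8, N1 and N9 to C4. C8-N5 is drawn as a double bond, N1 bears a formal negative charge, N9 bears a formal positive charge, and C4-N9 is drawn as a triple bond.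

The product is a neutral five-membered ring of three nitrogen atoms and two carbon atoms. Drawn with alternating bonds, its ring has N5 bonded to the methyl carbon, to C8 and to C4.

The new bond is C4-N5, which joins the two ends of the chain. No bond breaks. C8-N5 drops to a single bond. N1-C8 rises to a double bond. C4-N9 drops to a double bond.

The two levels differ in how the energy is computed, not in the structures: the geometries are those of B3LYP-D3(BJ)/def2-SVP; all energies are electronic energies in the gas phase; a reaction energy is the difference between the reactant and the product, each at its lowest located minimum. This step's reaction energy is -49.9 kcal/mol at B3LYP/def2-SVP and -53.0 kcal/mol at B3LYP-D3(BJ)/def2-SVP: a shift of -3.1 kcal/mol. In this class, with 65 steps counted, shifts run from -3.2 kcal/mol to -1.8 kcal/mol in eight cases of ten, with a median of -2.8 kcal/mol; not among those counted, this step lies inside that span. As to a further step of the class, its reaction energy at B3LYP/def2-SVP less 2.8 kcal/mol stands for the one at B3LYP-D3(BJ)/def2-SVP, with a margin of 1.0 kcal/mol, that span's farthest reach from its median; the margin is on the shift between the two levels alone, not on how accurate either level is. This step by the rule: -49.9 kcal/mol less 2.8 kcal/mol comes to -52.7 kcal/mol, where B3LYP-D3(BJ)/def2-SVP gives -53.0 kcal/mol, a gap of 0.3 kcal/mol, inside the margin; the rule aside, 3.1 kcal/mol separates the value at B3LYP/def2-SVP from the value at B3LYP-D3(BJ)/def2-SVP. On the same geometries the more reliable ωB97M-V/def2-TZVP gives this step a reaction energy of -61.7 kcal/mol.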